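Bonds to make and break, by atom label, read off `C=CC[N+:3](=[CH2:2])[O-:4].OC[C:9]#[CH:8]>>C=CC[N:3]1[CH2:2][CH:8]=[C:9](CO)[O:4]1`. As drawn, from left to right, this step is a 1,3-dipolar cycloaddition of a nitrone to an alkyne. C2-C8 and O4-C9 are the two new bonds on the product side, and no bond is gone outright. The nitrone `C=CC[N+:3](=[CH2:2])[O-:4]` carries a formal plus charge on N3 and a formal minus charge on O4. N3 is double-bonded to C2, a methylene carbon, single-bonded to O4, and bears an allyl group. The other reactant, `[CH:8]#[C:9]CO`, is a terminal alkyne with a triple bond between C8 and C9: C8 bears one hydrogen, and C9 bears a hydroxymethyl group. In the product `C=CC[N:3]1[CH2:2][CH:8]=[C:9](CO)[O:4]1` both formal charges are gone. C2-N3 drops to a single bond, and C8-C9 drops to a double bond. N3, C2, C8, C9 and O4 make up a five-membered ring, closed by the new bonds. C2 is now a ring methylene between N3 and C8, and C9, at the other end of the double bond from C8, is bonded to O4 and to the carbon of the hydroxymethyl group. The two levels differ in how the energy is computed, not in the structures: the geometries are those of B3LYP-D3(BJ)/def2-SVP; the energies are electronic, in the gas phase; reaction energies are differences between the separate, relaxed molecules of the two sides. For this step the calculation gives a reaction energy of -52.4 kcal/mol at M06-2X/def2-TZVP and of -54.2 kcal/mol at ωB97M-V/def2-TZVP: the reaction energy shifts by -1.8 kcal/mol. Over 416 counted steps of this class, the same change of level shifts the reaction energy by -2.8 kcal/mol in the median, by -3.7 kcal/mol to -1.9 kcal/mol in eight of ten; this step, one of those counted, lies over that span. Given a further step of the class, the estimate of the reaction energy at ωB97M-V/def2-TZVP is the value at M06-2X/def2-TZVP less 2.8 kcal/mol, give or take 0.9 kcal/mol, that span's farthest reach from its median; the margin is on the shift between the two levels alone, not on how accurate either level is. On this step: -52.4 kcal/mol less 2.8 kcal/mol gives -55.2 kcal/mol; the calculation at ωB97M-V/def2-TZVP has -54.2 kcal/mol, 1.0 kcal/mol away, outside the margin.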